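We write on the board what the forecaster saw: `c1c(-c2c(-c3ccc(cc3)OC)no[c:3]2[CH:4]=[CH2:2])ccc(OC)c1.C[CH:9]C>>c1c(OC)ccc(-c2c(-c3ccc(cc3)OC)no[c:3]2[CH:4][CH2:2][CH:9](C)C)c1`. The forecaster thought of the isopropyl radical as a nucleophilic secondary radical aimed at an open methylene carbon. The change drawn is an attack of a carbon radical on the methylene carbon of a vinyl arene.

Let us read the drawing slowly. The substrate has a five-membered ring with neighbouring nitrogen and oxygen atoms, and two methoxyphenyl groups stand on adjacent ring carbons. The vinyl group stands on C3, the ring carbon beside the oxygen. C4 is its inner carbon and C2 its methylene end. C9 is the radical carbon of the isopropyl radical. The new bond is C2-C9, and C2-C4 turns into a single bond. As drawn, the product bears its unpaired electron on C4.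

The forecaster expected that electron to spread into the ring much as in a benzylic radical, so the step should release energy. The forecaster reasoned that the electronegative ring atoms would lower the acceptor orbital of the alkene. That should suit an electron-rich isopropyl radical, and polar charge transfer should help a little. The forecaster argued that the intrinsic barrier of this addition would be small. The forecaster pictured the radical resting against the large aromatic surface through dispersion. Part of that attraction should be lost at the addition geometry, and that loss should add to the apparent barrier. The forecaster concluded that an energy-releasing step with a low barrier would have an early transition state, with C2-C9 long.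

Now we turn to the calculation. The neural network potential OrbMol v2 produced the energies and coordinates. Gas-phase electronic energy is meant, counted from the two partners' complex.

The climb to the transition state comes out as a barrier of 6.1 kcal/mol. The blind guess of 6.5 kcal/mol for the barrier lay 0.4 kcal/mol too high. Only one starting arrangement and conformer of the partners was followed.

For the step as a whole we have a reaction energy that comes to -32.2 kcal/mol between the path's two minima.

Now we set the three pictures side by side, reactant, transition state and product. For the vinyl bond we read a C2-C4 distance of 1.33 Å at the path's reactant end, a C2-C4 distance of 1.35 Å at the saddle and a C2-C4 distance of 1.49 Å at the path's end. The neighbouring bond to the ring shows C4-C3 measuring 1.45 Å at the reactant end, a C4-C3 distance of 1.44 Å in the transition structure and a C4-C3 distance of 1.38 Å in the path's last minimum.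

That leaves the new bond. The product has a C2-C9 separation of 1.54 Å at the path's product end, and the transition state has a C2-C9 length of 2.38 Å at the saddle. The guess of 2.31 Å for C2-C9 ended up 0.07 Å too short. The potential stands in for ωB97M-V in def2-TZVPD.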